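Which bonds change in the step `O=[C:1]1[CH2:4][C@:5](c2ccccc2)(c2ccoc2)[O:3]1>>O=[C:1]=[O:3].c1ccc([C:5](c2ccoc2)=[CH2:4])cc1`, and what barrier does it carry?

In the reactant `O=[C:1]1[CH2:4][C@:5](c2ccccc2)(c2ccoc2)[O:3]1`, C5 carries four different groups: a phenyl ring, a furan ring joined through a ring carbon that is not next to the furan oxygen, the ring oxygen O3 and the methylene carbon C4. C5 is therefore a stereocentre. C4 bears two hydrogens and stands between C5 and the carbonyl carbon C1. C1 carries the carbonyl oxygen, which has no label, and is joined by a single bond to O3. The atoms C1, C4, C5 and O3 make up a four-membered ring, and the phenyl and furan rings on C5 stand outside it. As drawn, from left to right, this step is a loss of carbon dioxide from a beta-lactone ([2+2] cycloreversion to an alkene).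

Two bonds of the four-membered ring break: C4-C1, between the methylene carbon and the carbonyl carbon, and C5-O3, between the carbon with the two aryl rings and the ring oxygen. These two bonds share no atom. Each of the other two ring bonds rises to a double bond, C4-C5 on one side and O3-C1 on the other. The ring is gone, and two molecules stand in its place. In `O=[C:1]=[O:3]`, C1 now bears two double bonds, one to O3 and one to the oxygen it carried as a carbonyl group. In `[CH2:4]=[C:5](c1ccccc1)c1ccoc1`, the new double bond joins a terminal methylene group, C4 with its two hydrogens, to C5, which now bears three groups and is a stereocentre no longer. The phenyl and furan rings have no bond that changes.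

Both barriers are electronic energies in the gas phase, counted from the reactant at its lowest located minimum, on geometries from B3LYP-D3(BJ)/def2-SVP. The barrier of this step: 25.1 kcal/mol at B3LYP-D3(BJ)/def2-SVP; 21.2 kcal/mol at B3LYP-D3(BJ)/def2-TZVP; the move, -3.9 kcal/mol. In its class, 166 steps computed alike, the same change comes to -3.1 kcal/mol in the median and to between -3.9 kcal/mol and -2.3 kcal/mol in eight of ten: this step lies at the lower edge of that span. For a next step of this class computed alike: add the class's median to the barrier at B3LYP-D3(BJ)/def2-SVP and allow for 0.8 kcal/mol: so near the sum came to the barrier at B3LYP-D3(BJ)/def2-TZVP in eight of ten or more of these steps. Tried on this step: 22.0 kcal/mol expected, 21.2 kcal/mol found at B3LYP-D3(BJ)/def2-TZVP: off by 0.8 kcal/mol, inside the allowance. B3LYP-D3(BJ)/def2-TZVP puts this step's barrier too low: on the same geometries ωB97M-V/def2-TZVP gives 32.6 kcal/mol.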